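Student: I have this step, `FC(F)(F)[C:2](=[CH2:9])[N-:4][N+:1]#[C:5]c1ccncc1>>FC(F)(F)[C:2]1=[N:4][N:1]=[C:5](c2ccncc2)[CH2:9]1`, and I can see a ring on the right; which bonds change on the way across, and what does the path look like?

Tutor: Let us begin with what the drawing tells us, atom by atom. Read `FC(F)(F)[C:2](=[CH2:9])[N-:4][N+:1]#[C:5]c1ccncc1` from the left. A trifluoromethyl group sits on C2, and C2 carries a methylene end, C9, through a double bond. C2 is also bonded to N4, which bears the formal negative charge. N4 is bonded to N1, which bears the formal positive charge, and N1 is joined to C5 by a triple bond. C5 carries a pyridine ring. So the chain runs C9, C2, N4, N1, C5, with C9 and C5 at its two ends.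

As drawn, from left to right, this step is a 1,5-electrocyclisation of an N-vinyl nitrile imine.

Now the other side of the arrow: `FC(F)(F)[C:2]1=[N:4][N:1]=[C:5](c2ccncc2)[CH2:9]1`. This molecule holds a five-membered ring, and it carries no formal charges. One new bond closes that ring: C5-C9 forms. C2-C9 drops to a single bond. N4-C2 rises to a double bond. C5-N1 is drawn triple on the left and double on the right. In the ring, C9 stands between C2 and C5, which hold the trifluoromethyl group and the pyridine ring.

To follow these changes along the path, we need two conventions. Bond orders are Wiberg bond orders in the IAO basis. Unless something else is named, barriers are counted from the minimum at the reactant end of the path and given in electronic energy, in the gas phase, at B3LYP-D3(BJ)/def2-SVP. Along the path the bonds change in one stage.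

The bond to watch is the new one, C5-C9. In the calculation, the point at 3% of the stretch of the path in which the bonds change has an electronic energy at B3LYP-D3(BJ)/def2-SVP in the gas phase of 15.6 kcal/mol above the minimum at the reactant end of the path, with 2.67 Å for C5-C9 (bond order 0.13).

Where does the transition state lie? The transition state lies at 32% of the stretch of the path in which the bonds change.

How far has the forming bond come there? Early or late is judged here by the bond order: the forming bond has come 29% of its way at the transition state (early under 40%, late over 60%), which makes it early; the place on the way, in per cent of the stretch, is a second measure.

How high does that saddle point stand? The calculation gives a barrier of 20.2 kcal/mol above the minimum at the reactant end of the path, in electronic energy at B3LYP-D3(BJ)/def2-SVP in the gas phase. Beside it stands a barrier of 16.3 kcal/mol above the minimum at the reactant end of the path, in electronic energy at ωB97M-V/def2-TZVP//B3LYP-D3(BJ)/def2-SVP in the gas phase.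

Now return to C5 and C9, where the point at 50% of the stretch of the path in which the bonds change has an electronic energy at B3LYP-D3(BJ)/def2-SVP in the gas phase of 16.5 kcal/mol above the minimum at the reactant end of the path, with 2.18 Å for C5-C9 (bond order 0.57).

The path goes on beyond the point at 50% of that stretch: the energy there is still 52.8 kcal/mol above the minimum at the product end of the path. For the whole step the calculation finds a -36.3 kcal/mol reaction energy between the minima at the two ends of the path, in electronic energy at B3LYP-D3(BJ)/def2-SVP in the gas phase. On the same geometries the more reliable ωB97M-V/def2-TZVP gives this step a reaction energy of -47.9 kcal/mol.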